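Here is today's step, as drawn: `C[C:8]1(C)[CH:1]=[CH:9][C:6](C=O)=[CH:3][S:2]1>>C[C:8](C)=[CH:1]/[CH:9]=[C:6](/C=O)[CH:3]=[S:2]`.

The forecaster thought at once that a thioaldehyde end would be an unstable group. The open chain should therefore lie above the ring, and the step should be uphill.

Before we follow that thought further, read the drawing with me. The reactant is a six-membered ring with one sulfur atom. Going round it, you meet S2, C3, C6, C9, C1 and C8. C8 carries two methyl groups, and C6 carries the aldehyde group. S2-C8 breaks. S2-C3 rises to a double bond, and so do C8-C1 and C9-C6. C1-C9 drops to a single bond, and so does C6-C3. The step drawn here, read from left to right, is a six-electron ring opening of a 2H-thiopyran, in which the bond from sulfur to the saturated ring carbon breaks, to an open-chain thiocarbonyl compound with a cis middle double bond.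

What would an uphill step mean for the transition state? The forecaster reasoned that it should resemble the product. It concluded that the transition state would be late, with S2-C8 largely broken.

And what would sulfur contribute? The forecaster reasoned that sulfur would form longer, weaker bonds than oxygen. It expected that S2-C8 could therefore stretch a long way at moderate cost.

What about the two methyl groups? The forecaster argued that they would stabilise C8 as the bond stretched, and that the barrier should be lowered. Finally the forecaster guessed a value for the barrier and a value for S2-C8 at the transition state.

Now you can open the calculation and take one item at a time. Start with the breaking bond. What length does it reach? The optimised structures have S2-C8 at 1.87 Å at the reactant end of the path and S2-C8 at 2.73 Å at the transition state. The forecast of 2.40 Å for S2-C8 proved 0.33 Å too short.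

Energies are the next item, and you need the conventions for them: the level is ωB97M-V/def2-TZVP//B3LYP-D3(BJ)/def2-SVP in the gas phase, the energies are given in electronic energy with zero-point energy and a barrier is counted from the reactant at its lowest located minimum, unless something else is named. How high is the climb, then? The calculation gives a 28.4 kcal/mol barrier in electronic energy with zero-point energy above the reactant at its lowest located minimum at ωB97M-V/def2-TZVP//B3LYP-D3(BJ)/def2-SVP in the gas phase. The blind forecast of 28.0 kcal/mol for the barrier in electronic energy with zero-point energy above the reactant at its lowest located minimum at ωB97M-V/def2-TZVP//B3LYP-D3(BJ)/def2-SVP in the gas phase proved 0.4 kcal/mol too low, which counts as a hit.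

What about the open chain itself? For that end of the path you get a reaction energy that comes to 18.2 kcal/mol in electronic energy with zero-point energy between the reactant and the product, each at its lowest located minimum at ωB97M-V/def2-TZVP//B3LYP-D3(BJ)/def2-SVP in the gas phase.

Now look inside the transition state, and here too you need a convention: the bond orders are of Wiberg's kind, in the IAO basis and the charges are IAO charges, at B3LYP-D3(BJ)/def2-SVP. Around sulfur you find S2-C8 with a bond order of 0.23 at the transition state and S2-C3 with a bond order of 1.65. Along the carbon chain you read C8-C1 with a bond order of 1.47 and C9-C6 with a bond order of 1.39. Beside them stand C1-C9 with a bond order of 1.37 and C6-C3 with a bond order of 1.26.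

And the two ends of the breaking bond, what charge do they carry? One end has 0.22 e on S2 at the reactant end of the path and -0.04 e on S2 at the transition state. The other end has -0.01 e on C8 at the reactant end of the path and 0.14 e on C8 at the transition state.

How do the changes run along the path? Along the path the bonds change in one stage. And where does that leave the breaking bond? S2-C8 has covered 78% of the way to its product bond order at the transition state. The blind forecast that the transition state would be late holds: this is a late transition state.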